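How high is the barrier for the saturated ring of this compound to fold out of its chair? Here is the molecule: `Clc1cc(Cl)[c:7](cc1)[C@@H:6]1[NH:5][CH2:1][CH2:9][O:3][C@@H:8]1[O:2]c1c(F)cc(S(=O)(=O)Nc2ncns2)c(F)c1`. Both energies and geometries stem from a neural network potential named OrbMol v2. The moving part is the ring itself, which runs C8-C6-N5-C1-C9-O3 and joins back from O3 to C8. No bond forms or breaks: this is a morpholine ring leaving its chair. Everything else hangs from that ring.

C8 lies between O3 and C6, and it carries O2, an ether oxygen leading to a fluorinated benzene ring. That benzene ring bears a sulfonamide, and the sulfonamide nitrogen holds a thiadiazole ring. Next door, C6 carries C7, which belongs to a chlorinated benzene ring. These aromatic groups therefore sit on neighbouring ring carbons. N5 is a secondary amine and holds H5. C1 and C9 are plain methylene carbons with no substituents.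

The drawing leaves several things open. Which way do O2, C7 and H5 point at the start? Is this starting chair the favoured one? What shape does the ring reach at the end of the step? How deep is the pucker along the way? Does N5 change its shape during the motion?

O2 on C8 is axial, C7 on C6 is equatorial and H5 on N5 is axial in the starting chair. The path starts from this chair, which need not be the lower one. From the chair the ring goes over to a boat-like form. The total pucker of the ring goes from 0.54 Å in the chair to 0.57 Å at the top and to 0.72 Å in the boat-like form. At the top the angle sum at N5 comes to 327°; it is about 325° in the chair and about 325° in the boat-like form.

The potential was built to copy ωB97M-V/def2-TZVPD. With the shapes in hand, we can turn to the energies along the same path.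

Counting starts at the starting form, with gas-phase electronic energy. The ring climbs from the chair over a barrier of 8.5 kcal/mol. The path started from one initial conformer. The end lies 6.2 kcal/mol above the start. The boat-like form faces 2.3 kcal/mol for the reverse step. This walk covers one step along the ring's motion. The inverted chair lies beyond this step and was not calculated.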